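The problem as set concerns the reaction `NO[C:3](N)=[O:2].C[CH2:7][OH:8]>>C[CH:7]=[O:8].NO[CH:3](N)[OH:2]`, in which `C[CH2:7][OH:8]` hands two hydrogen atoms to `NO[C:3](N)=[O:2]` and the products are `C[CH:7]=[O:8]` and `NO[CH:3](N)[OH:2]`. How high is the barrier, and how long are H8-C3, H7-O2, O8-H8 and C7-H7 at the transition state? The energies are electronic energies at B3LYP-D3/TZVP in the gas phase, each side as the set optimised it, each molecule on its own: the energies and the saddle point come from the RGD1 data set, which assigned the saddle point to this reaction with a trained classifier and reports no path followed from it at a DFT level. Ours are the bond orders (Wiberg, IAO basis) and the IAO charges, at B3LYP-D3(BJ)/def2-SVP on the set's geometries.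

The solution begins with the drawn structures. In the reactants H8 sits on O8 and H7 on C7. In the products the former H8 is bonded to C3 and the former H7 to O2. Two bonds form, H8-C3 and H7-O2, and two bonds break, O8-H8 and C7-H7. C7-O8 rises to a double bond, and C3-O2 drops to a single bond. The reacting atoms C7, H7, O2, C3, H8 and O8 form a ring of six atoms at the transition state.

What would one estimate from the structures alone? The forecaster reasoned that the hydrogen on carbon would naturally seek the carbonyl carbon, whereas here it should go to oxygen. It reasoned likewise that the hydroxyl hydrogen should be a poor match for carbon. The forecaster argued that the amino and aminooxy groups on C3 would make that carbon a reluctant acceptor of hydrogen. A very demanding climb was expected on both grounds. The forecaster thought that each hydrogen should stand roughly between its two partners.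

The question of height comes next. The calculation finds a 73.0 kcal/mol barrier above the separate reactants. As to that height: the blind forecast of 58.0 kcal/mol for the barrier was 15.0 kcal/mol too low. The balance between the two sides is a reaction energy that comes to 20.0 kcal/mol. The way back accordingly faces a reverse barrier above the separate products that comes to 53.0 kcal/mol.

There remains the geometry of the ring. The optimised saddle point has 1.38 Å for H8-C3 and 1.15 Å for H7-O2 and 1.18 Å for O8-H8 and 1.43 Å for C7-H7 at the transition state. The forecast of 1.40 Å for H8-C3 was 0.02 Å too long, which counts as a hit. For the bond from carbon to the other hydrogen, the forecast of 1.40 Å for C7-H7 was 0.03 Å too short, which counts as a hit. How far the four bonds have changed is a matter of bond orders: on average the four forming and breaking bonds stand at 52% of their change in bond order, and the transition state is central.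

Answer: a barrier of 73.0 kcal/mol above the separate reactants at B3LYP-D3/TZVP; H8-C3 at 1.38 Å and H7-O2 at 1.15 Å and O8-H8 at 1.18 Å and C7-H7 at 1.43 Å at the transition state. A second calculation, at the more reliable ωB97M-V/def2-TZVP//B3LYP-D3(BJ)/def2-SVP and with each molecule at its lowest located minimum, gives this step a forward barrier of 81.0 kcal/mol.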